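On seeing the two structures, the forecaster thought of a ring closure in which a four-carbon chain adds across one vinyl group of a ketone. What has to be settled before anything else is who is who: partner A is `[CH2:5]=[CH:6][C:8](=[CH2:9])Cl`, which bears C5, C6, C8 and C9, and partner B is `C=CC(=O)[CH:7]=[CH2:2]`, which bears C2 and C7. As drawn, C5-C7 forms and C9-C2 forms, and the product holds a ring of six atoms with the chlorine on C8 and the acyl group on C7.

Which of the two new bonds should be ahead? The forecaster reasoned that the chlorine on C8 makes the neighbouring end C9 the more nucleophilic terminus of its chain. It reasoned that the carbonyl group makes the remote terminus C2 the more electrophilic end of the reacting vinyl group. The forecaster concluded that C9-C2 would be the more advanced contact at the saddle point. C5-C7 should lag and stay clearly longer, the forecaster argued, since C7 next to the carbonyl group was thought to carry less orbital weight.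

How high would the climb be? The forecaster expected the chlorine to weaken the donor strength of its chain mildly, and it expected no added stabilisation from the exo arrangement. The barrier should therefore lie a little above that of an unsubstituted chain with a simple enone, in the forecaster's view. Where on the coordinate would the saddle point sit? The forecaster reasoned that the forming bonds would remain long and that the reactants would be only modestly distorted, so that the transition state should be early.

Now the calculation, one question at a time. The geometry comes before any energy. In the optimised saddle point, exo and with the ketone's carbonyl group s-cis to the reacting double bond beside it, the reacting atoms form a ring of six atoms. What separates C9 from C2 there? The structure shows a C9-C2 distance of 2.04 Å at the transition state. On this contact, the forecast of 2.12 Å for C9-C2 was 0.08 Å too long, which counts as a hit. And the other pair of carbons? Here the optimised structure has a C5-C7 distance of 2.60 Å. The forecast of 2.45 Å for C5-C7 was 0.15 Å too short, which counts as a hit. For scale, the end of the path has a C9-C2 distance of 1.54 Å at the product end of the path and a C5-C7 distance of 1.56 Å.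

A distance alone says nothing of how much bonding there is, and a word on definitions is needed: the bond orders are of Wiberg's kind, in the IAO basis and the charges are IAO charges, at B3LYP-D3(BJ)/def2-SVP. With that fixed, the bond order of C9-C2 at the transition state, 0.46, is larger than that of C5-C7, 0.21. The bonds inside partner A can be asked the same question; the computed values are a bond order of 1.63 for C5-C6 at the transition state, a bond order of 1.43 for C8-C9 and a bond order of 1.30 for C6-C8. In partner B the reacting vinyl group shows a bond order of 1.45 for C7-C2. Does charge pass between the two molecules? By the computed charges, partner A has given up 0.11 e of charge at the transition state.

How far along is the whole event? Bond by bond, C9-C2 has made 46% of its change in bond order at the transition state, and C5-C7 has made 22% of its change in bond order. As a single figure, on average the two forming bonds stand at 34% of their change in bond order. Concerning the place of the saddle point on the coordinate, the blind forecast that the transition state would be early holds: the transition state is early.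

What remains is the energy, and an energy means nothing until its convention is named: what follows is electronic energy at ωB97M-V/def2-TZVP on geometries from B3LYP-D3(BJ)/def2-SVP in the gas phase wherever nothing else is named, with each barrier counted from the separated molecules. What does it cost to bring each molecule into its shape at the saddle point, and what comes back? At the level of the geometries, the 16.4 kcal/mol of electronic energy to distort partner A, the 8.9 kcal/mol of electronic energy to distort partner B and the electronic interaction energy of -17.4 kcal/mol between them add up to the barrier of 7.9 kcal/mol in electronic energy above the separated molecules at B3LYP-D3(BJ)/def2-SVP in the gas phase. Where does the path end? The calculation gives a reaction energy in electronic energy between the separate, relaxed molecules of the two sides at ωB97M-V/def2-TZVP//B3LYP-D3(BJ)/def2-SVP in the gas phase that comes to -48.1 kcal/mol. The height that was asked for is a 14.7 kcal/mol barrier in electronic energy above the separated molecules at ωB97M-V/def2-TZVP//B3LYP-D3(BJ)/def2-SVP in the gas phase. Against that number, the blind forecast of 19.0 kcal/mol for the barrier in electronic energy above the separated molecules at ωB97M-V/def2-TZVP//B3LYP-D3(BJ)/def2-SVP in the gas phase was 4.3 kcal/mol too high.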